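`FC(F)(F)/[CH:4]=[CH:9]/[CH:7]=[CH2:8].CC(=O)/[CH:2]=[CH:3]/Cl`

Notes to self on this diene series, starting with what sits where. In the shared alkene `CC(=O)/[CH:2]=[CH:3]/Cl`, C2 carries the acetyl group and C3 carries a chlorine, one substituent on each reacting carbon. The other partner is a diene with C4, C9, C7 and C8 in a row. C8 is a bare methylene end, C9 and C7 carry only hydrogen, and C4 holds the group that varies. So the varied group sits directly on a reacting atom, and C4 bonds to C2, the carbon with the acetyl group.

Every member makes two new bonds: C8-C3 forms and C4-C2 forms. Around them, C7-C9 rises to a double bond, C8-C7 drops to a single bond, C9-C4 drops to a single bond and C3-C2 drops to a single bond. The reacting atoms form a ring of six atoms at the transition state. In the product `CC(=O)[C@H:2]1[C@H:4](C(F)(F)F)[CH:9]=[CH:7][CH2:8][C@@H:3]1Cl`, a six-membered carbon ring carries the acetyl group on C2, the chlorine on C3 and the varied group on C4, with C7-C9 as its one double bond. The trifluoromethyl member as a full reaction: `FC(F)(F)/[CH:4]=[CH:9]/[CH:7]=[CH2:8].CC(=O)/[CH:2]=[CH:3]/Cl>>CC(=O)[C@H:2]1[C@H:4](C(F)(F)F)[CH:9]=[CH:7][CH2:8][C@@H:3]1Cl`.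

What differs is the diene: `[CH2:8]=[CH:7]/[CH:9]=[CH:4]/C(F)(F)F` (trifluoromethyl), `[CH2:8]=[CH:7]/[CH:9]=[CH:4]/F` (fluoro), `[CH2:8]=[CH:7]/[CH:9]=[CH:4]/Cl` (chloro), `[CH2:8]=[CH:7]/[CH:9]=[CH:4]/C#N` (cyano) and `[CH2:8]=[CH:7]/[CH:9]=[CH:4]/Br` (bromo). Grouping by the atom attached to C4: fluoro, chloro and bromo put a halogen atom directly there, while trifluoromethyl and cyano put a carbon there. That carbon carries three fluorines in one case and a triple bond to nitrogen in the other.

From the structures alone, one would expect the acetyl group and the chlorine to make the alkene partner electron-poor. The forecaster reasoned that the barrier should then depend mainly on how well the diene can push electron density into the forming bonds. It reasoned that groups feeding the diene should lower the barrier and that groups draining it should raise it. The forecaster expected all three halogens to donate through their lone pairs and to pull inductively as well. The forecaster thought that bromine would be the weakest inductive puller and would leave its diene the most reactive. It expected chlorine to pull harder and to sit just above bromo. The forecaster thought that fluorine would pull harder still and would come next. The forecaster reasoned that the trifluoromethyl group would withdraw inductively without conjugation and should stand above the halogens. The forecaster reasoned that the cyano group should also withdraw by conjugation and that it would give the weakest orbital match and the highest barrier of the five.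

Now the energies. Barriers are counted from the separated molecules; unless something else is named they are given in electronic energy, in the gas phase, at ωB97M-V/def2-TZVP//B3LYP-D3(BJ)/def2-SVP. Each member's transition state is the exo one; the endo paths are not compared here. The blind forecast that the barriers would rise in the order the bromo member, the chloro member, the fluoro member, the trifluoromethyl member and the cyano member does not hold: in rising order of the barrier in electronic energy above the separated molecules at ωB97M-V/def2-TZVP//B3LYP-D3(BJ)/def2-SVP in the gas phase: the fluoro member, 16.7 kcal/mol, and the chloro member, 17.1 kcal/mol, and the bromo member, 17.2 kcal/mol, and the cyano member, 17.4 kcal/mol, about the same; the trifluoromethyl member, 18.8 kcal/mol. The series spans a range of 2.1 kcal/mol between the lowest and the highest value of the barrier in electronic energy above the separated molecules at ωB97M-V/def2-TZVP//B3LYP-D3(BJ)/def2-SVP in the gas phase in the series.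

What else changes from member to member? One quantity at a time, and the reaction energy comes up next. In rising order of the reaction energy in electronic energy between the separate, relaxed molecules of the two sides at ωB97M-V/def2-TZVP//B3LYP-D3(BJ)/def2-SVP in the gas phase: the bromo member, -50.1 kcal/mol, and the trifluoromethyl member, -49.8 kcal/mol, and the fluoro member, -49.4 kcal/mol, and the chloro member, -49.3 kcal/mol, about the same; the cyano member, -45.2 kcal/mol.

Now the saddle point itself. A note for later me on conventions: charges are IAO charges and bond orders are Wiberg bond orders in the IAO basis, at B3LYP-D3(BJ)/def2-SVP. The transition state is early in all five members.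

How far have the two new bonds come in each member? For the trifluoromethyl member the optimised structure has lengths of 2.09 Å for C8-C3 and 2.43 Å for C4-C2 at the transition state of the trifluoromethyl member. C8-C3 is further along than C4-C2 at the transition state of the fluoro member, with lengths of 2.10 Å for C8-C3 and 2.45 Å for C4-C2 at the transition state of the fluoro member. Chloro and bromo go side by side: C8-C3 at the transition state of the chloro member, 2.07 Å, is shorter than C4-C2, 2.46 Å, and C4-C2 at the transition state of the bromo member, 2.47 Å, is longer than C8-C3, 2.07 Å. At the transition state of the cyano member, C4-C2 is less advanced than C8-C3, and the optimised structure there has lengths of 2.07 Å for C8-C3 and 2.45 Å for C4-C2 at the transition state of the cyano member.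

The varied group sits on C4. The charge to look at next is the one on that carbon. In rising order of the charge on C4 at the transition state: the bromo member, -0.18 e, and the trifluoromethyl member, -0.18 e, and the cyano member, -0.17 e, about the same; the chloro member, -0.13 e; the fluoro member, 0.18 e.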